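On seeing the structures, the forecaster thought of a ring closure in which a four-carbon chain adds across a carbon-carbon double bond. Partner A is `[CH2:9]=[CH:7]/[CH:4]=[CH:3]/Br`, which bears C3, C4, C7 and C9, and partner B is `[CH2:6]=[C:2](Br)C=O`, which bears C2 and C6. As drawn, C3 carries a bromine and C9 is a bare methylene end. C2 carries a bromine and the aldehyde group, and C6 is again a methylene end. The bonds C9-C2 and C3-C6 form, and they close a six-membered carbon ring.

How high would the climb be? The forecaster reasoned that the aldehyde group should ease the addition by drawing electron density out of the double bond of partner B, and that the bromine on C2 should add to this pull. It reasoned that the bromine on C3 would slow the reaction a little. The forecaster judged that the pairing of C9 with C2 would be the electronically weaker orientation, so it expected some extra cost from that. The exo arrangement, with the aldehyde carbonyl s-cis to the reacting double bond beside it, was expected to add a further small amount. From all this the forecaster concluded that the barrier should be an intermediate one.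

How long would the two new bonds be at the saddle point? The forecaster argued that C2 would become a quaternary centre bearing bromine and aldehyde, and that polarization should delay its new bond. C9-C2 was therefore expected to be the long one of the pair. C3-C6 was expected to be the more advanced one, since the forecaster pictured it as a plain link between a bromine-bearing carbon and a methylene.

Where on the path would the saddle point sit? The forecaster inferred from moderate bond formation and an intermediate barrier that the transition state should be central.

Now the calculation, beginning with the geometry. The reacting atoms form a ring of six at the saddle point, which is exo, with the aldehyde carbonyl s-cis to the reacting double bond beside it, and has a single imaginary frequency of 478i cm-1. The optimised structure has C9-C2 at 2.49 Å at the transition state. On this distance, the forecast of 2.42 Å for C9-C2 came out 0.07 Å too short, which counts as a hit.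

The other new bond comes next, and the same structure shows C3-C6 at 2.07 Å. The forecast of 2.15 Å for C3-C6 came out 0.08 Å too long, which counts as a hit.

What does the climb cost? A convention is needed here: the level is ωB97M-V/def2-TZVP//B3LYP-D3(BJ)/def2-SVP in the gas phase and the energies are given in electronic energy, unless something else is named; a barrier is counted from the separated molecules. With several functionals tried on one set of geometries, keeping the structures of the saddle point and of the minima on both sides as B3LYP-D3(BJ)/def2-SVP gave them, the barrier in electronic energy above the separated molecules in the gas phase is 10.7 kcal/mol at B3LYP-D3(BJ)/def2-SVP, 14.3 kcal/mol at B3LYP-D3(BJ)/def2-TZVP, 17.1 kcal/mol at M06-2X/def2-TZVP, 15.4 kcal/mol at ωB97X-D/def2-SVP and 17.6 kcal/mol at ωB97M-V/def2-TZVP. As for the height of the climb, the blind forecast of 20.5 kcal/mol for the barrier in electronic energy above the separated molecules at ωB97M-V/def2-TZVP//B3LYP-D3(BJ)/def2-SVP in the gas phase came out 2.9 kcal/mol too high.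

What remains is how far the new bonds have come at the saddle point. For this question, by bond order is meant the Wiberg bond order in the IAO basis, by charge the IAO charge, at B3LYP-D3(BJ)/def2-SVP. Taken one at a time, C9-C2 stands at 24% of its change in bond order at the transition state, while C3-C6 stands at 45% of its change in bond order. Over the pair, on average the two forming bonds stand at 34% of their change in bond order. Regarding the place of the saddle point on the path, the blind forecast that the transition state would be central does not hold: the saddle point is early.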